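The reaction `c1cncc([C@@H:5]([CH:4]=[CH2:3])[O:2][C:8]#[N:9])c1>>c1cncc(/[CH:5]=[CH:4]/[CH2:3][N:9]=[C:8]=[O:2])c1` starts from a carbon, C5, that holds one hydrogen and three groups: a six-membered ring with one ring nitrogen, joined through the ring carbon meta to that nitrogen; a vinyl group made up of C4 and its methylene end C3; and the oxygen O2. This oxygen is bonded to C8, and C8 is triple-bonded to N9, so the substituent on C5 is a cyanate group. The nitrogen-bearing ring has no labelled atom, and none of its bonds is among those that change. Neither structure carries a formal charge.

The product has the same atoms joined in another order. Its chain runs from the nitrogen-bearing ring through C5, C4 and C3 to N9, then on to C8 and O2, so an isocyanate group now stands on the methylene carbon C3. Reading the two structures side by side gives one bond that forms and one that breaks: N9-C3 forms and O2-C5 breaks. The other changes lie along the two three-atom units. C4-C3 drops to a single bond, and C5-C4 rises to a double bond. C8-O2 rises to a double bond, and N9-C8, a triple bond in the reactant, is a double bond in the product.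

The two units, C5, C4, C3 and O2, C8, N9, are linked by O2-C5 at one side and by N9-C3 at the other. At the saddle point the reacting atoms form a ring of six atoms. C5 is a stereocentre in the reactant and an alkene carbon in the product, where the new double bond is drawn trans, with the nitrogen-bearing ring and C3 on opposite sides.

Each number in a solvent rests on single points at the gas-phase geometries, in electronic energy at B3LYP-D3(BJ)/def2-SVP, and is set against the gas phase; the barrier is counted from the minimum at the reactant end of the path; up to 0.5 kcal/mol counts as about the same. The calculation finds a barrier of 9.4 kcal/mol in the gas phase. For acetonitrile, the conductor-like model lowers the barrier by 2.9 kcal/mol; SMD lowers it by 3.6 kcal/mol. For toluene, the conductor-like model lowers the barrier by 1.5 kcal/mol; SMD lowers it by 2.0 kcal/mol. In the conductor-like model the barrier comes out 1.4 kcal/mol lower in acetonitrile than in toluene. By charge is meant the IAO charge. The labelled atoms are O2, C5, C4, C3, N9 and C8 as drawn: at them N9-C3 forms, O2-C5 breaks, C8-O2 and C5-C4 rise to double bonds, C4-C3 drops to a single bond, and N9-C8 passes from a triple to a double bond. The labelled atoms bear 0.11 e more charge, whatever its sign, at the transition state than at the reactant end of the path. In every 100 of the 2,962 steps computed alike whose labelled atoms bear over 0.10 e more charge, signs aside, at the transition state, acetonitrile in the conductor-like model lowers the barrier in 71, raises it in 9 and leaves it about the same in 20: this step belongs to the 71 with the lower barrier; in SMD acetonitrile lowers this step's barrier.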